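In `NC(O)(O)[N:6]=[C:1]=O` the atom N6 is joined on one side to a carbon that carries an amino group and two hydroxyl groups, and on the other side to C1 by a double bond. C1 in turn is doubly bonded to a terminal oxygen, and it bears no hydrogen. The second molecule is `[H][H]`, whose two atoms are Ha and Hb.

What has to happen to reach `NC(O)(O)NC=O`? The labelled reaction is `NC(O)(O)[N:6]=[C:1]=O.[H][H]>>NC(O)(O)[NH:6][CH:1]=O`. Ha-Hb breaks. N6-Ha forms, and C1-Hb forms. N6-C1 drops to a single bond, while the carbon-oxygen double bond at C1 stays as drawn, as does the carbon with its amino group and two hydroxyl groups.

Which shape does the saddle point take? C1, N6, Ha and Hb are the reacting atoms, and at the saddle point they form a ring of four atoms. That saddle point and the minima on both sides of it were optimised at B3LYP-D3(BJ)/def2-SVP in the gas phase; every other level is a single point on those structures.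

How high is the barrier, and how does its value depend on the level that is named with it? A convention is needed for any answer: barriers are counted from the separated molecules; unless something else is named they are given in electronic energy, in the gas phase, at B3LYP-D3(BJ)/def2-SVP.

What does the dispersion term do within the geometry's own level? In the calculation, at B3LYP-D3(BJ)/def2-SVP, in electronic energy, the D3(BJ) dispersion term lowers the barrier, counted from the separated molecules, by 2.0 kcal/mol.

What does going to the next level do? Here, set against B3LYP-D3(BJ)/def2-SVP, M06-2X/def2-TZVP//B3LYP-D3(BJ)/def2-SVP raises the barrier, counted from the separated molecules, by 4.6 kcal/mol, both in electronic energy in the gas phase.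

And the remaining level? For this one, set against B3LYP-D3(BJ)/def2-SVP, ωB97M-V/def2-TZVP//B3LYP-D3(BJ)/def2-SVP raises the barrier, counted from the separated molecules, by 2.3 kcal/mol, both in electronic energy in the gas phase.

Where do the barriers themselves stand? At the geometry's own level the calculation gives a barrier in electronic energy above the separated molecules at B3LYP-D3(BJ)/def2-SVP in the gas phase that comes to 56.2 kcal/mol.

With the dispersion term left out, the same saddle point has a barrier in electronic energy above the separated molecules at B3LYP/def2-SVP//B3LYP-D3(BJ)/def2-SVP in the gas phase that comes to 58.1 kcal/mol.

The single points on the optimised structures then yield a barrier in electronic energy above the separated molecules at M06-2X/def2-TZVP//B3LYP-D3(BJ)/def2-SVP in the gas phase that comes to 60.7 kcal/mol.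

For the remaining level, the addition of Ha and Hb across N6-C1 is computed with a barrier in electronic energy above the separated molecules at ωB97M-V/def2-TZVP//B3LYP-D3(BJ)/def2-SVP in the gas phase that comes to 58.4 kcal/mol.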